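`O[C:9](O)=[O:4].N/[N:3]=[CH:5]\N`

The bonds at stake, C9-N3, O4-C5, C9-O4 and C5-N3, all stand in the labelled reaction `O[C:9](O)=[O:4].N/[N:3]=[CH:5]\N>>N[N:3]1[C:9](O)(O)[O:4][CH:5]1N`. A carbon-nitrogen bond forms, a carbon-oxygen bond forms, a carbon-nitrogen double bond becomes a single bond and a carbon-oxygen double bond becomes a single bond: this pattern the step shares with the other members of its class, steps that start from two molecules, all from a public data set, all recomputed alike. Of a structure only the changing bonds, and which of them have an atom in common, decide on membership; 9 non-hydrogen atoms is the largest member's size. One partner is carbonic acid, whose central carbon C9 carries two hydroxyl groups and a double bond to O4. The other partner is an open chain built around a double bond between C5 and N3. In that chain C5 carries one hydrogen and an amino group, and N3 carries an amino group of its own, which gives a nitrogen-nitrogen single bond. The doubly bonded nitrogen N3 of the chain attaches to the acid's carbon through the new bond C9-N3, and the acid's doubly bonded oxygen O4 attaches to the chain's carbon through the new bond O4-C5. In the same step C9-O4 drops to a single bond, and C5-N3 drops to a single bond. At the saddle point the reacting atoms form a ring of four atoms. The product contains a new four-membered ring that runs C9, O4, C5, N3, with two hydroxyl groups on C9, a hydrogen and an amino group on C5, and an amino group on N3. Gas phase, electronic energies, barriers from the separated molecules; the geometries come from B3LYP-D3(BJ)/def2-SVP. At M06-2X/def2-TZVP this step's barrier is 36.1 kcal/mol, at ωB97M-V/def2-TZVP 33.7 kcal/mol: a move by -2.4 kcal/mol. Over 88 steps of the class, computed alike, that change has a median of -1.5 kcal/mol; its middle eight tenths run from -2.3 kcal/mol to -0.9 kcal/mol: this step lies under the lower end of that span. For a next step of this class computed alike, add the class's median to its barrier at M06-2X/def2-TZVP and allow 0.8 kcal/mol either way for the barrier at ωB97M-V/def2-TZVP: the sum lay that near in eight of ten or more of the steps counted. On this step itself the barrier at M06-2X/def2-TZVP lies 2.4 kcal/mol from the one at ωB97M-V/def2-TZVP; the median added brings it to 34.6 kcal/mol, 0.9 kcal/mol away: outside the allowance. This step is itself among the 88 steps counted.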